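`N[N:7](O)[CH2:9][CH:3](N)[OH:5]`

What has to change here, bond by bond? C3-N7 forms and C9-O5 forms; C3-O5 breaks and C9-N7 breaks. That is read straight off the two structures. The reactant is `N[N:7](O)[CH2:9][CH:3](N)[OH:5]`: the methylene carbon C9 carries N7, which itself bears an amino group and a hydroxyl group, and the neighbouring carbon C3 carries an amino group and the hydroxyl oxygen O5. The product is `N[N:7](O)[CH:3](N)[CH2:9][OH:5]`: now N7 sits on C3 and O5 sits on C9. C3 and C9 stay joined throughout, so the two substituents trade places across that carbon-carbon link. The reacting atoms N7, C9, C3 and O5 form a ring of four atoms at the transition state.

A drawing of this kind settles nothing about the course of the exchange. Three things need to be known. How high is the top of the path? Where in the exchange does that top lie? And do the four bonds change as a group, or does one of them trail?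

Before any number is quoted, its meaning has to be fixed. On the energies: unless something else is named, an energy here is an electronic energy at B3LYP-D3(BJ)/def2-SVP in the gas phase, and a barrier is counted from the minimum at the reactant end of the path. On the bonds: by bond order is meant the Wiberg bond order in the IAO basis.

Now the height. The top of the path gives a barrier of 83.6 kcal/mol in electronic energy above the minimum at the reactant end of the path at B3LYP-D3(BJ)/def2-SVP in the gas phase. A sceptic asks what a second functional on the same geometry makes of it, and there the answer is a barrier of 89.5 kcal/mol in electronic energy above the minimum at the reactant end of the path at ωB97M-V/def2-TZVP//B3LYP-D3(BJ)/def2-SVP in the gas phase.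

Where is this top? In the calculation, the transition state comes at 42% of the stretch of the path in which the bonds change.

What does the four-membered ring look like just beyond that place? The things to check are the two old bonds, from O5 to C3 and from N7 to C9, against the two new contacts, and above all whether N7 has found C3 yet. The computed path shows that 50% into the stretch of the path in which the bonds change, the electronic energy at B3LYP-D3(BJ)/def2-SVP in the gas phase stands at 79.3 kcal/mol above the minimum at the reactant end of the path; C3-N7 is 2.52 Å long (bond order 0.20), C9-O5 is 1.64 Å long (0.70), C3-O5 is 2.11 Å long (0.16), C9-N7 is 2.24 Å long (0.16).

That invites the question of sequence, and it must be asked pair by pair, with an answer only where the calculation can tell two bonds apart. For the two new bonds, along the path C9-O5 changes before C3-N7. For the bond that O5 gives up, along the path C3-O5 changes before C3-N7. For the bond that N7 gives up, along the path C9-N7 changes before C3-N7.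

How is such a sequence pinned to places on the path? For the nitrogen's new bond, C3-N7 is half changed at 72% of the stretch of the path in which the bonds change; for the oxygen's new bond, C9-O5 is half changed at 42% of that stretch.

One check remains, at the end of the exchange. Has O5 settled on C9, have the two old bonds gone, and what length and bond order has the link from N7 to C3 reached, at what energy? At that end of the computed path, 100% into the stretch of the path in which the bonds change, the electronic energy at B3LYP-D3(BJ)/def2-SVP in the gas phase stands at 18.1 kcal/mol above the minimum at the reactant end of the path; C3-N7 is 1.75 Å long (bond order 0.79), C9-O5 is 1.40 Å long (0.99), C3-O5 is 2.51 Å long (0.04), C9-N7 is 2.40 Å long (0.02).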